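Which bonds must be made and broken in `C/[N+:7]([CH2-:5])=[CH:10]/[C:8](C)=[O:6].C1COC([C:2]#[CH:9])O1>>C[N:7]1[CH2:5][C:2](C2OCCO2)=[CH:9][C@@H:10]1[C:8](C)=[O:6]`, and what barrier does this step have in two kinds of calculation?

As drawn, from left to right, this step is a 1,3-dipolar cycloaddition of an azomethine ylide to an alkyne.

Two bonds have to be made, C10-C9 and C5-C2, and no bonded pair of atoms comes apart. The ylide `[CH2-:5]/[N+:7](C)=[CH:10]\[C:8](C)=[O:6]` carries the formal positive charge on N7, which also bears a methyl group, and the formal negative charge on C5, a methylene end. Its other reacting end, C10, is joined to N7 by a double bond and bears one hydrogen and an acetyl group, with C8 as the carbonyl carbon and O6 as its oxygen. The alkyne `[CH:9]#[C:2]C1OCCO1` is terminal: C9 bears hydrogen, and C2 bears a dioxolane ring through the carbon between that ring's two oxygen atoms. The product `C[C:8](=[O:6])[C@H:10]1[CH:9]=[C:2](C2OCCO2)[CH2:5][N:7]1C` has a new five-membered ring through N7, C5, C2, C9 and C10. Its formal charges are gone, C9-C2 is a double bond, the carbon-nitrogen bond at C10 is single, and C10 is a stereocentre.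

The geometries come from B3LYP-D3(BJ)/def2-SVP; the barriers, electronic energies in the gas phase, count from the complex of the two partners. From B3LYP-D3(BJ)/def2-SVP to ωB97M-V/def2-TZVP this step's barrier goes from 8.9 kcal/mol to 10.1 kcal/mol: by +1.2 kcal/mol. Over 37 steps of the class, computed alike, that change has a median of +0.9 kcal/mol; its middle eight tenths run from -0.1 kcal/mol to +1.5 kcal/mol: this step lies inside that span. The class moves by +0.9 kcal/mol in the median, by less than its allowance; on a single step the median may help or not; what carries over to a next step computed alike is the barrier at B3LYP-D3(BJ)/def2-SVP plus the class's median, with an allowance of 1.0 kcal/mol, as an estimate of the barrier at ωB97M-V/def2-TZVP: in the class itself that held for eight of ten or more of the steps. The bare distance between this step's two barriers is 1.2 kcal/mol; the sum with the median, 9.8 kcal/mol, is 0.3 kcal/mol off, within the allowance. This step is itself among the 37 steps counted.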